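A forecaster working blind could see the structures, the bonds that change, the level and the medium, but no number of the calculation. The step it faced was `CO[C@@:7]12[CH:2]=[CH:9][C@@H:1]([O:11][C:6]1=O)[CH:10]=[C:4]2C>>CO[c:7]1[cH:2][cH:9][cH:1][cH:10][c:4]1C.O=[C:6]=[O:11]`. The step drawn here, read from left to right, is a retro-Diels-Alder loss of carbon dioxide from the bicyclic adduct of a 2-pyrone and an alkyne. The reactant has two bridgeheads, C7 and C1. C7 carries the methoxy group and is bonded to C2, C4 and C6. C1 carries a hydrogen and is bonded to C9, C10 and O11. The carbon ring runs through C7, C2, C9, C1, C10 and C4 and holds two double bonds, C2-C9 and C4-C10, with the methyl group on C4. Across this ring lies a bridge of O11 and C6, and C6 also bears the carbonyl oxygen. In the products the ring has become a benzene ring with the methoxy group and the methyl group on neighbouring carbons. C6 departs with O11 and the carbonyl oxygen as carbon dioxide. Two bonds must break, C7-C6 and C1-O11, and no new bond between separate atoms is drawn. O11, singly bonded to C1 and C6 in the reactant, rises to a double bond with C6 in the departing molecule.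

The forecaster reasoned that the new benzene ring and the very stable carbon dioxide would supply a large driving force. It concluded that the step should be strongly exothermic. With such a payoff, the transition state should lie early. The forecaster argued that this payoff and the methoxy group on a bridgehead should keep the barrier moderate. It judged that the substituents would make the two cleavages unequal. It reasoned that the lone pair on the methoxy oxygen could support positive charge or radical character on C7 as C7-C6 lengthened. It assumed that the departing fragment could hold the electrons. The forecaster expected a strongly stretched C7-C6 at the saddle point. C1 should offer less support, with only allylic character and no heteroatom donor. The forecaster expected C1-O11 to be only moderately elongated.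

The geometry of the two breaking bonds comes into view along the computed path. The path opens with C7-C6 at 1.57 Å at the reactant end of the path and C1-O11 at 1.47 Å. It then reaches C7-C6 at 1.78 Å at the transition state; the forecast of 2.15 Å for C7-C6 came out 0.37 Å too long. The saddle point also holds C1-O11 at 1.87 Å; the forecast of 1.95 Å for C1-O11 came out 0.08 Å too long, which counts as a hit.

How much of each bond remains at that point? By bond order is meant the Wiberg bond order in the IAO basis, by charge the IAO charge, at B3LYP-D3(BJ)/def2-SVP. The optimised structure has C7-C6 with a bond order of 0.61 at the transition state and C1-O11 with a bond order of 0.48. What is happening in the carbon ring while the bridge departs? Around the ring the saddle point shows C7-C2 with a bond order of 1.07, C7-C4 with a bond order of 1.04 and C9-C1 with a bond order of 1.14. The remaining ring bonds appear as C1-C10 with a bond order of 1.17, C2-C9 with a bond order of 1.73 and C4-C10 with a bond order of 1.67. The bridge itself has O11-C6 with a bond order of 1.39.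

Progress along the breaking bonds can be stated directly: C7-C6 has covered 29% of the way to its product bond order, and C1-O11 has covered 45% of the way to its product bond order. C1-O11 is further along than C7-C6 at the transition state. On average the two breaking bonds stand at 37% of their change in bond order at the transition state. As to the position of the saddle point, the blind forecast that the transition state would be early holds: the saddle point is early. The path runs in one stage, with a synchronicity of 0.79 at the transition state.

The energies remain. Barriers are counted from the minimum at the reactant end of the path; unless something else is named they are given in electronic energy, in the gas phase, at ωB97M-V/def2-TZVP//B3LYP-D3(BJ)/def2-SVP. Over the whole step the calculation arrives at a reaction energy in electronic energy between the minima at the two ends of the path at ωB97M-V/def2-TZVP//B3LYP-D3(BJ)/def2-SVP in the gas phase that comes to -50.9 kcal/mol. What does a surrounding medium do to the climb? Going from the gas phase to a conductor-like polarizable continuum model of acetonitrile at B3LYP-D3(BJ)/def2-SVP, in electronic energy, lowers the barrier, counted from the reactant at its lowest located minimum, by 1.2 kcal/mol. Going from the gas phase to a conductor-like polarizable continuum model of toluene at B3LYP-D3(BJ)/def2-SVP, in electronic energy, moves the barrier, counted from the reactant at its lowest located minimum, by 0.6 kcal/mol, which counts as about the same. How high is the climb itself across the functionals? With the saddle point and the minima on both sides kept as optimised at B3LYP-D3(BJ)/def2-SVP, the barrier in electronic energy above the minimum at the reactant end of the path in the gas phase comes to 11.8 kcal/mol at B3LYP-D3(BJ)/def2-SVP, 11.8 kcal/mol at B3LYP/6-31G(d), 16.5 kcal/mol at M06-2X/6-311+G(d,p), 16.7 kcal/mol at ωB97X-D/def2-SVP and 16.6 kcal/mol at ωB97M-V/def2-TZVP. The blind forecast of 23.0 kcal/mol for the barrier in electronic energy above the minimum at the reactant end of the path at ωB97M-V/def2-TZVP//B3LYP-D3(BJ)/def2-SVP in the gas phase came out 6.4 kcal/mol too high.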